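`Clc1ccc([C:5]#[N+:4][N-:7][C:2]2=[C:6]([CH3:10])CCC2)cc1`

The nitrile carbon C5 carries a para-chlorophenyl group and a bond to N4, which bears the formal positive charge; N4 is joined to N7, which bears the formal negative charge. N7 stands on C2, and C2 is double-bonded to C6, which carries the methyl carbon C10 with its hydrogen H10. C2 and C6 belong to one ring. That ring has five carbon atoms. The reaction as drawn is `Clc1ccc([C:5]#[N+:4][N-:7][C:2]2=[C:6]([CH3:10])CCC2)cc1>>Clc1ccc(/[CH:5]=[N:4]/[N:7]=[C:2]2/CCC[C:6]2=[CH2:10])cc1`. As drawn, from left to right, this step is a [1,6] shift of hydrogen from a methyl group, cis to the dipole on the far carbon of the vinyl group, to the nitrile carbon of an N-vinyl nitrile imine, giving an azine. This shift is one of two rival steps of this nitrile imine, and this calculation does not show it to beat the other, ring closure to a 4H-pyrazole. Comparing the two structures, H10-C10 breaks and H10-C5 forms. H10 thus leaves C10 and arrives on C5, at the other end of the atom chain C10, C6, C2, N7, N4, C5. C10-C6 and C2-N7 each rise to a double bond, C6-C2 drops to a single bond, and N4-C5 is drawn triple in the reactant and double in the product. The product carries no formal charge on N4 or N7.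

How high is the saddle point between these two structures? From which minimum is that height counted, and what does it become at other levels on the same geometries? Where does the step end? Here the level is ωB97M-V/def2-TZVP//B3LYP-D3(BJ)/def2-SVP in the gas phase, energies are told in electronic energy and a barrier is measured from the reactant at its lowest located minimum, save where something else is named. On that count the step faces a barrier of 25.5 kcal/mol at ωB97M-V/def2-TZVP//B3LYP-D3(BJ)/def2-SVP in the gas phase, in electronic energy, above the reactant at its lowest located minimum. The minimum at the reactant end of the path is a second starting point. Counted from there, the step faces a barrier of 23.3 kcal/mol at ωB97M-V/def2-TZVP//B3LYP-D3(BJ)/def2-SVP in the gas phase, in electronic energy, above the minimum at the reactant end of the path.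

The level of theory is the next thing to vary. Level after level on the same structures (the saddle point and the minima on both sides, from B3LYP-D3(BJ)/def2-SVP), the barrier in electronic energy above the reactant at its lowest located minimum in the gas phase reads 25.1 kcal/mol at B3LYP-D3(BJ)/def2-SVP, 26.7 kcal/mol at B3LYP/6-31G(d), 25.5 kcal/mol at B3LYP-D3(BJ)/def2-TZVP, 24.7 kcal/mol at PBE0-D3(BJ)/def2-TZVP and 25.5 kcal/mol at ωB97M-V/def2-TZVP. Taking these levels one at a time, set against B3LYP-D3(BJ)/def2-SVP, B3LYP/6-31G(d)//B3LYP-D3(BJ)/def2-SVP raises the barrier, counted from the reactant at its lowest located minimum, by 1.6 kcal/mol; both barriers are in electronic energy in the gas phase. Next in the series, set against B3LYP-D3(BJ)/def2-SVP, B3LYP-D3(BJ)/def2-TZVP//B3LYP-D3(BJ)/def2-SVP moves the barrier, counted from the reactant at its lowest located minimum, by 0.4 kcal/mol: the two values count as about the same; both barriers are in electronic energy in the gas phase. Likewise, set against B3LYP-D3(BJ)/def2-SVP, PBE0-D3(BJ)/def2-TZVP//B3LYP-D3(BJ)/def2-SVP moves the barrier, counted from the reactant at its lowest located minimum, by 0.4 kcal/mol: the two values count as about the same; both barriers are in electronic energy in the gas phase.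

The path closes with a reaction energy of -24.1 kcal/mol at B3LYP-D3(BJ)/def2-SVP in the gas phase, in electronic energy, between the minima at the two ends of the path. The step ends with a reaction energy of -31.2 kcal/mol at ωB97M-V/def2-TZVP//B3LYP-D3(BJ)/def2-SVP in the gas phase, in electronic energy, between the minima at the two ends of the path.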